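Let us start with what both paths share, and that is the reactant on the board: `CC(C)C[CH2:9][C:3]Cl`. Count the bonds at C3. You find two, one to chlorine and one to C9, which makes C3 a carbene carbon. Its neighbour C9 carries two hydrogens, and behind C9 the chain runs through a methylene group to a carbon bearing two methyl groups. That branched end stays as it is drawn.

What has to happen to give an alkene? C3 needs a hydrogen, and the one on offer next door is H9. The H9-C9 bond breaks, the H9-C3 bond forms, and C9-C3 rises to a double bond. Both paths make and break these very bonds, in one step from the one reactant.

Where, then, is the fork? It lies in the names of the products. In the E-alkene, `CC(C)C/C=C/Cl`, the chlorine and the chain stand on opposite sides of the new double bond. In the Z-alkene, `CC(C)C/C=C\Cl`, they stand on one side.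

That leaves you three open questions. Where does H9 stand at each transition state? How high is each barrier? And what tells the two transition states apart? One convention before we go on: bond orders are Wiberg bond orders in the IAO basis and charges are IAO charges, at B3LYP-D3(BJ)/def2-SVP.

Take the E-alkene path. H9 is on its way from C9 to C3, and the optimised structure catches it here: H9-C3 at the E-alkene transition state, 1.33 Å, and H9-C9, 1.30 Å, are about the same. Now the Z-alkene path, with the same hydrogen between the same two carbons: H9-C9 at the Z-alkene transition state, 1.29 Å, is shorter than H9-C3, 1.35 Å. Set the two saddle points side by side, and the two paths are about the same in the H9-C3 distance, the H9-C9 distance, the charge on H9 and the charge on C3, all at the transition state. Where do they stand along their paths? The transition state is central in both paths.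

Now we need energies, and here is how they are counted: the setting, unless another is named: electronic energy, ωB97M-V/def2-TZVP//B3LYP-D3(BJ)/def2-SVP, the gas phase, with a barrier measured from the reactant at its lowest located minimum. Both paths start from the one reactant you have on the board. How high is each barrier? The barrier in electronic energy above the reactant at its lowest located minimum at ωB97M-V/def2-TZVP//B3LYP-D3(BJ)/def2-SVP in the gas phase on the E-alkene path, 7.7 kcal/mol, and that on the Z-alkene path, 7.2 kcal/mol, are about the same. Put as a gap, the barrier in electronic energy above the reactant at its lowest located minimum at ωB97M-V/def2-TZVP//B3LYP-D3(BJ)/def2-SVP in the gas phase of the Z-alkene path and that of the E-alkene path lie 0.5 kcal/mol apart, which counts as about the same. What can you say of the two paths on this basis? The Z-alkene path and the E-alkene path lie too close to name a winner.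

What about the product end of each path? The reaction energy in electronic energy between the reactant and the product, each at its lowest located minimum at ωB97M-V/def2-TZVP//B3LYP-D3(BJ)/def2-SVP in the gas phase on the E-alkene path, -59.3 kcal/mol, and that on the Z-alkene path, -60.0 kcal/mol, are about the same.

Now to the third question. Look at C9, the carbon that gives up H9. The charge on C9 at the E-alkene transition state, -0.10 e, is more positive than that at the Z-alkene transition state, -0.13 e.

Finally, take one more look at the two barriers: the barrier in electronic energy above the reactant at its lowest located minimum at B3LYP-D3(BJ)/def2-SVP in the gas phase on the E-alkene path, 9.6 kcal/mol, is higher than that on the Z-alkene path, 8.2 kcal/mol.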